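`O=C(C(F)(F)F)[C@@H:9]1[CH:8]=[CH:7][CH2:3][O:2][S@:5]1=O`

How does the group on C9 alter the barrier and the transition state when a ring of six atoms gives up sulfur dioxide?

Begin with the drawn structures. In `O=C(C(F)(F)F)[C@@H:9]1[CH:8]=[CH:7][CH2:3][O:2][S@:5]1=O` the ring runs from S5 through O2, C3, C7 and C8 to C9 and closes back on S5. C9 bears the trifluoroacetyl group. The second reactant, `CC(=O)c1ccc([C@H]2C=CCO[S@@]2=O)cc1`, has the 4-acetylphenyl group on that carbon. The reaction of the trifluoroacetyl member is `O=C(C(F)(F)F)[C@@H:9]1[CH:8]=[CH:7][CH2:3][O:2][S@:5]1=O>>O=C(C(F)(F)F)/[CH:9]=[CH:8]/[CH:7]=[CH2:3].O=[S:5]=[O:2]`. C9-S5 breaks, C3-O2 breaks, C9-C8 rises to a double bond, C7-C3 rises to a double bond, S5-O2 rises to a double bond and C8-C7 drops to a single bond. The varied group thus sits directly on an atom of a breaking bond.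

The forecaster reasoned that C9 would acquire partial negative character as the new double bond formed. It argued that a group on C9 that withdraws electrons and conjugates should lower the barrier. The forecaster expected the trifluoroacetyl group to do both directly at C9. It reasoned that the acceptor at the far end of the benzene ring would have a diluted effect at C9. The forecaster thought that a carbonyl next to the sulfinyl centre would destabilise the trifluoroacetyl reactant. The forecaster concluded that the trifluoroacetyl member would have the lower barrier and put a size on the gap.

Barriers are counted from the reactant at its lowest located minimum; unless something else is named they are given in electronic energy, in the gas phase, at ωB97M-V/def2-TZVP//B3LYP-D3(BJ)/def2-SVP. On the direction of the effect, the blind forecast that the trifluoroacetyl member would have the lower barrier holds: the barrier in electronic energy above the reactant at its lowest located minimum at ωB97M-V/def2-TZVP//B3LYP-D3(BJ)/def2-SVP in the gas phase for the trifluoroacetyl member, 21.1 kcal/mol, is lower than that for the 4-acetylphenyl member, 25.4 kcal/mol. The blind forecast of 2.5 kcal/mol for the gap by which the trifluoroacetyl member would lie below the other, both barriers taken in electronic energy above the reactant at its lowest located minimum at ωB97M-V/def2-TZVP//B3LYP-D3(BJ)/def2-SVP in the gas phase, came out 1.8 kcal/mol too small, which counts as a hit. Read from one member to the other, the barrier in electronic energy above the reactant at its lowest located minimum at ωB97M-V/def2-TZVP//B3LYP-D3(BJ)/def2-SVP in the gas phase of the trifluoroacetyl member lies 4.3 kcal/mol below that of the 4-acetylphenyl member.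

Now the transition states. In the trifluoroacetyl member the reacting atoms form an exo ring of six atoms, and the non-reacting carbonyl group on C9 is s-cis: its oxygen lies on the same side of its bond to C9 as the forming double bond C9-C8. The 4-acetylphenyl member has an exo ring of six atoms at that point.

The bond to ask about next is C9-S5, on the carbon that holds the varied group. For this bond, C9-S5 at the transition state of the 4-acetylphenyl member, 2.46 Å, is shorter than that bond at the transition state of the trifluoroacetyl member, 2.50 Å. The other breaking bond is C3-O2, and the optimised structures have C9-S5 at 2.50 Å and C3-O2 at 1.88 Å at the transition state of the trifluoroacetyl member and C9-S5 at 2.46 Å and C3-O2 at 1.87 Å at the transition state of the 4-acetylphenyl member.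

How far has each bond come? By bond order is meant the Wiberg bond order in the IAO basis, at B3LYP-D3(BJ)/def2-SVP. The two members are about the same in the C3-O2 distance, the share of its change in bond order that C9-S5 has made and the share of its change in bond order that C3-O2 has made, all at the transition state. The transition state is central in both members.

The step ends at the separate diene and sulfur dioxide, and there the reaction energy in electronic energy between the separate, relaxed molecules of the two sides at ωB97M-V/def2-TZVP//B3LYP-D3(BJ)/def2-SVP in the gas phase for the trifluoroacetyl member, 1.0 kcal/mol, is lower than that for the 4-acetylphenyl member, 6.0 kcal/mol.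

The closing comparison returns to the barriers: the barrier in electronic energy above the reactant at its lowest located minimum at B3LYP-D3(BJ)/def2-SVP in the gas phase for the 4-acetylphenyl member, 17.3 kcal/mol, is higher than that for the trifluoroacetyl member, 14.1 kcal/mol.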